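`C[C@@:5]1(c2ccncc2)[CH2:9][CH:4]=[N:8]1>>C/[C:5](c1ccncc1)=[N:8]\[CH:4]=[CH2:9]`

`CO[C@:5]1(C)[CH2:9][CH:4]=[N:8]1>>CO/[C:5](C)=[N:8]/[CH:4]=[CH2:9]`

One class holds both reactions shown: taken from left to right as drawn, either one is a four-electron ring opening of a 1-azetine.

The single change between the two structures is the group on C5: a 4-pyridyl ring in the 4-pyridyl member, a methoxy group in the methoxy member. Each left-hand side is a four-membered ring of three carbon atoms and one nitrogen atom, with one double bond inside the ring. The ring atoms are, in order, C5, C9, C4 and N8, and the double bond lies between C4 and N8. Each right-hand side is an open chain in which C9 is a terminal methylene carbon, bonded to C4; C4 is bonded to N8, and N8 to C5. The drawings of the two members show the same bond changes. C9-C5 breaks, and with it the ring is gone. C9-C4 rises to a double bond, N8-C5 rises to a double bond, and C4-N8 drops to a single bond. The changed group stands directly on C5, one of the atoms whose bonds change, on both sides of each reaction. On the left-hand side C5 is the ring atom that holds C9-C5; on the right-hand side it is the carbon of N8-C5. The 4-pyridyl group is attached through the ring carbon across from its ring nitrogen, the methoxy group through its oxygen.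

The structures of reactants and products were optimised once, in the gas phase, and both media use them; both reaction energies are defined alike: the difference between the reactant and the product, each at its lowest located minimum, with the left-hand side subtracted; the reaction energies compared are electronic ones, from the single level B3LYP-D3(BJ)/def2-SVP; which member has the lower, that is the more negative, reaction energy is said only for differences above 1.0 kcal/mol.

For the reaction energy in the gas phase the calculation returns -11.7 kcal/mol for the 4-pyridyl member and -21.2 kcal/mol for the methoxy member; the difference comes to 9.5 kcal/mol, and the lower value belongs to the methoxy member.

In a conductor-like polarizable continuum model of toluene, -11.3 kcal/mol is computed as the reaction energy of the 4-pyridyl member, -20.9 kcal/mol as that of the methoxy member; the methoxy member's reaction energy is the lower of the two, by 9.6 kcal/mol.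

The methoxy member's reaction energy less the 4-pyridyl member's equals the energy of an exchange on paper, in which the methoxy member's reaction runs forwards and the 4-pyridyl member's backwards.

The shifts from the gas phase to the conductor-like model of toluene are +0.4 kcal/mol (the 4-pyridyl member) and +0.3 kcal/mol (the methoxy member); that takes the difference from -9.5 kcal/mol to -9.6 kcal/mol: a change of 0.1 kcal/mol.

Within the class (313 counted pairs from 264 reactions), this change of medium shifts a reaction energy by 0.5 kcal/mol and the difference within a pair by 0.2 kcal/mol, median sizes; in eight pairs out of ten the difference changes by at most 0.5 kcal/mol; of 232 pairs with a lower member in the gas phase, that member is still the lower in the conductor-like model of toluene in 225, the other one in none, and the call is too close in 7; this pair was itself counted.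

Looking ahead to the next pair of this class, no correction is applied: the difference in the gas phase is taken over in the conductor-like model of toluene, and eight times out of ten that misses by 0.5 kcal/mol or less; the ranking is kept in 225 of 232 ranked pairs; single reaction energies are shifted at least twice as much, 0.5 kcal/mol against 0.2 kcal/mol in the median; the 0.5 kcal/mol reflects how the differences scatter, not how accurate the continuum model is.

Held against that rule, this pair's difference changes by 0.1 kcal/mol, within the rule's 0.5 kcal/mol; the methoxy member stays the lower member, in the gas phase and in the conductor-like model of toluene.

How often such an estimate holds was counted on some computed cases of the class; for further cases it may hold less often.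

The gas-phase reaction energies are better taken from ωB97M-V/def2-TZVP, which on the same geometries gives -4.7 kcal/mol for the 4-pyridyl member and -15.5 kcal/mol for the methoxy member.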